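The ring in which the bonds change is the place to start, and the drawing of the step holds all of its atoms: `COC(=O)[N:2]=[N+:6]=[N-:7].C[C:3](C)=[CH2:4]>>COC(=O)[N:2]1[N:6]=[N:7][CH2:4][C:3]1(C)C`. At the saddle point the reacting atoms form a ring of five atoms: N2, N6 and N7 of the azide chain, and C3 and C4 of the alkene. The step drawn here, read from left to right, is a 1,3-dipolar cycloaddition of an azide to an alkene.

On the left, N2 carries the methoxycarbonyl group, N6 in the middle bears a formal positive charge, and N7 at the open end of the chain bears a formal negative charge. In the other molecule, C3 carries two methyl groups and C4 is a methylene end, with a double bond between them. Two bonds form, N2-C3 and N7-C4. C3-C4 drops to a single bond. N2-N6 drops to a single bond as well. The product keeps the methoxycarbonyl group on N2 and both methyl groups on C3.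

A chemist planning this reaction wants two numbers. How high is the climb from the complex of the two partners to the saddle point, and how much energy separates the two ends of the path? A third question comes with them: how far do those numbers differ from one level to the next?

The saddle point and the minima on both sides were optimised at B3LYP-D3(BJ)/def2-SVP, and each further level here is a single point on those structures. Here the level is B3LYP-D3(BJ)/def2-SVP in the gas phase, energies are told in electronic energy and a barrier is measured from the complex of the two partners, save where something else is named. For the climb, the calculation gives a barrier of 18.6 kcal/mol at B3LYP-D3(BJ)/def2-SVP in the gas phase, in electronic energy, above the complex of the two partners. The step as a whole comes to a reaction energy of -23.5 kcal/mol at B3LYP-D3(BJ)/def2-SVP in the gas phase, in electronic energy, between the minima at the two ends of the path.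

Next in line is B3LYP-D3(BJ)/def2-TZVP, which keeps the same structures. Here the climb comes out as a barrier of 20.4 kcal/mol at B3LYP-D3(BJ)/def2-TZVP//B3LYP-D3(BJ)/def2-SVP in the gas phase, in electronic energy, above the complex of the two partners. Put against the starting level, going from B3LYP-D3(BJ)/def2-SVP to B3LYP-D3(BJ)/def2-TZVP//B3LYP-D3(BJ)/def2-SVP, in electronic energy in the gas phase, raises the barrier, counted from the complex of the two partners, by 1.8 kcal/mol. The step as a whole now comes to a reaction energy of -18.8 kcal/mol at B3LYP-D3(BJ)/def2-TZVP//B3LYP-D3(BJ)/def2-SVP in the gas phase, in electronic energy, between the minima at the two ends of the path.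

Now the name of the level changes in both of its parts, with M06-2X/6-311+G(d,p). The climb comes out as a barrier of 24.1 kcal/mol at M06-2X/6-311+G(d,p)//B3LYP-D3(BJ)/def2-SVP in the gas phase, in electronic energy, above the complex of the two partners. For the two ends of the path, the same single points yield a reaction energy of -27.9 kcal/mol at M06-2X/6-311+G(d,p)//B3LYP-D3(BJ)/def2-SVP in the gas phase, in electronic energy, between the minima at the two ends of the path. Against the starting level, going from B3LYP-D3(BJ)/def2-SVP to M06-2X/6-311+G(d,p)//B3LYP-D3(BJ)/def2-SVP, in electronic energy in the gas phase, raises the barrier, counted from the complex of the two partners, by 5.5 kcal/mol.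

The remaining level is ωB97X-D/def2-TZVP. The two ends of the path stand apart by a reaction energy of -25.6 kcal/mol at ωB97X-D/def2-TZVP//B3LYP-D3(BJ)/def2-SVP in the gas phase, in electronic energy, between the minima at the two ends of the path. For the climb, the single points yield a barrier of 24.9 kcal/mol at ωB97X-D/def2-TZVP//B3LYP-D3(BJ)/def2-SVP in the gas phase, in electronic energy, above the complex of the two partners. Against the starting level once again, going from B3LYP-D3(BJ)/def2-SVP to ωB97X-D/def2-TZVP//B3LYP-D3(BJ)/def2-SVP, in electronic energy in the gas phase, raises the barrier, counted from the complex of the two partners, by 6.3 kcal/mol.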